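`C[C:2]1=[CH:6][CH2:1][CH:10]=[C:3](c2cccc(C#N)c2)[CH2:5]1`

Student: You keep saying "the barrier", but what does that word mean when one saddle point can carry several different numbers?

Tutor: Let us begin with the molecule and come to the numbers slowly. The drawn molecule holds a six-membered ring. Look at C5 in that ring: it lies between C2, which carries a methyl group, and C3, which carries a benzene ring with a cyano group on it. Now look across the ring at C1: it lies between C6 and C10, and each of these two has one hydrogen and no other group. H1 sits on C1 and H5 sits on C5. The step as drawn is `C[C:2]1=[CH:6][CH2:1][CH:10]=[C:3](c2cccc(C#N)c2)[CH2:5]1>>C[c:2]1[cH:6][cH:1][cH:10][c:3](-c2cccc(C#N)c2)[cH:5]1.[H][H]`. The step drawn here, read from left to right, is a loss of dihydrogen from a cyclohexa-1,4-diene to an arene. Reading the two sides against each other, C1-H1 and C5-H5 break, and H1-H5 forms. Around the ring, C1-C6, C1-C10, C5-C2 and C5-C3 gain double-bond character, while C2-C6 and C3-C10 lose some.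

So three questions stand open. How high is the climb to the saddle point? From which starting point is it counted? What do other levels of theory give on the same geometries?

Take the height, and with it the terms of the count. What follows is electronic energy at ωB97M-V/def2-TZVP on geometries from B3LYP-D3(BJ)/def2-SVP in the gas phase wherever nothing else is named, with each barrier counted from the reactant at its lowest located minimum. On those terms, the climb from the diene comes out as a 50.1 kcal/mol barrier in electronic energy above the reactant at its lowest located minimum at ωB97M-V/def2-TZVP//B3LYP-D3(BJ)/def2-SVP in the gas phase.

Next, the starting point. The path has one of its own, the minimum at its reactant end. Counted from there, the calculation has a 50.1 kcal/mol barrier in electronic energy above the minimum at the reactant end of the path at ωB97M-V/def2-TZVP//B3LYP-D3(BJ)/def2-SVP in the gas phase.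

Now hold the structures still and change only the method that prices them. Side by side, on the geometries optimised at B3LYP-D3(BJ)/def2-SVP, the saddle point's and those of the minima on both sides, the barrier in electronic energy above the reactant at its lowest located minimum in the gas phase comes to 46.5 kcal/mol at B3LYP-D3(BJ)/def2-SVP, 51.4 kcal/mol at B3LYP/6-31G(d), 46.4 kcal/mol at PBE0-D3(BJ)/def2-TZVP, 51.5 kcal/mol at ωB97X-D/def2-SVP and 50.1 kcal/mol at ωB97M-V/def2-TZVP. Each of these can also be set against the level that made the geometries. Take the first comparison: going from B3LYP-D3(BJ)/def2-SVP to B3LYP/6-31G(d)//B3LYP-D3(BJ)/def2-SVP, in electronic energy in the gas phase, raises the barrier, counted from the reactant at its lowest located minimum, by 4.8 kcal/mol. For the second, going from B3LYP-D3(BJ)/def2-SVP to PBE0-D3(BJ)/def2-TZVP//B3LYP-D3(BJ)/def2-SVP, in electronic energy in the gas phase, moves the barrier, counted from the reactant at its lowest located minimum, by 0.1 kcal/mol, which counts as about the same. For the third, going from B3LYP-D3(BJ)/def2-SVP to ωB97X-D/def2-SVP//B3LYP-D3(BJ)/def2-SVP, in electronic energy in the gas phase, raises the barrier, counted from the reactant at its lowest located minimum, by 4.9 kcal/mol.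

One thing remains to ask: where does the step lead once the hydrogens have left the ring?

The step has a reaction energy in electronic energy between the minima at the two ends of the path at B3LYP-D3(BJ)/def2-SVP in the gas phase that comes to -1.4 kcal/mol. It also has a reaction energy in electronic energy between the minima at the two ends of the path at ωB97M-V/def2-TZVP//B3LYP-D3(BJ)/def2-SVP in the gas phase that comes to 0.8 kcal/mol.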